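All the forecaster could see was a drawing of the reaction and a note of which bonds change; it could see no energy, no length and no bond order from the calculation. Here is the reaction as drawn: `[CH2:9]=[O+:5][O-:6].N#Cc1cccc([CH:4]=[CH2:8])c1>>N#Cc1cccc([C@@H:4]2[CH2:9][O:5][O:6][CH2:8]2)c1`. As drawn, from left to right, this step is a 1,3-dipolar cycloaddition of a carbonyl oxide to an alkene. Partner A is `[CH2:9]=[O+:5][O-:6]`, which bears O5, O6 and C9, and partner B is `[CH2:8]=[CH:4]c1cccc(C#N)c1`, which bears C4 and C8.

Start with what the drawing gives a chemist. Partner A is a chain of three heavy atoms, with C9 double-bonded to O5, a formal plus charge on O5 and a formal minus charge on the end oxygen O6. Partner B has a two-carbon alkene on a benzene ring: C4 carries the ring, C8 is the bare methylene end, and a cyano group stands meta to the alkene. Two bonds form, C9-C4 and O6-C8. C9-O5 drops to a single bond, and C4-C8 drops to a single bond. The product carries a five-membered ring with two neighbouring oxygens.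

The forecaster mistook O6 for the electron-poor end of the dipole, which in a carbonyl oxide is the carbon, and reasoned that O6 would reach for C8, the unsubstituted alkene carbon. On that premise, the attack should leave partial positive character on C4, where the aryl ring could stabilize it. The cyano group was expected to do little to damp this, since it was out of conjugation with that carbon. The forecaster concluded that O6-C8 would be the shorter of the two forming bonds at the transition state, with C9 hovering well away from C4. The forecaster guessed a separate length for each of them.

For the height of the barrier, the forecaster thought this dipole extremely reactive. It reasoned that the aryl ring would cost a little, because the alkene would be pulled out of conjugation as the new bonds formed. It also reasoned that the benzylic stabilization at C4 would help. The forecaster guessed a figure for the barrier from that balance. It pictured an early transition state with long forming bonds.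

Now to the calculation, and to geometry before any energy. The finished ring supplies the yardstick, with a C9-C4 distance of 1.56 Å at the product end of the path and an O6-C8 distance of 1.42 Å. The optimised saddle point has a C9-C4 distance of 2.53 Å at the transition state. The forecast of 2.45 Å for C9-C4 was 0.08 Å too short, which counts as a hit. The other new bond comes in with an O6-C8 distance of 2.28 Å. The forecast of 2.05 Å for O6-C8 was 0.23 Å too short.

Energies come next, and they need their ground rules. The level is ωB97X-D/def2-TZVP//B3LYP-D3(BJ)/def2-SVP in the gas phase and the energies are given in electronic energy with zero-point energy, unless something else is named; a barrier is counted from the separated molecules. Getting each molecule into its shape at the saddle point has a price. The electronic distortion energy of partner B at B3LYP-D3(BJ)/def2-SVP in the gas phase, 1.9 kcal/mol, is smaller than that of partner A, 3.1 kcal/mol. Set against that price is an electronic interaction energy of -11.9 kcal/mol between the two distorted partners at the transition state at B3LYP-D3(BJ)/def2-SVP in the gas phase.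

Which pair of frontier orbitals meets across the smaller gap? Partner A brings the HOMO of partner A at -6.7 eV at B3LYP-D3(BJ)/def2-SVP and the LUMO of partner A at -2.6 eV at B3LYP-D3(BJ)/def2-SVP. Partner B brings the HOMO of partner B at -6.9 eV at B3LYP-D3(BJ)/def2-SVP and the LUMO of partner B at -1.9 eV at B3LYP-D3(BJ)/def2-SVP. The gap from the HOMO of partner B to the LUMO of partner A at B3LYP-D3(BJ)/def2-SVP, 4.3 eV, is smaller than the gap from the HOMO of partner A to the LUMO of partner B at B3LYP-D3(BJ)/def2-SVP, 4.8 eV.

Now the height of the climb. The calculation arrives at a barrier of 5.0 kcal/mol in electronic energy with zero-point energy above the complex of the two partners at ωB97X-D/def2-TZVP//B3LYP-D3(BJ)/def2-SVP in the gas phase. The second count of the same saddle point is a barrier of -0.4 kcal/mol in electronic energy with zero-point energy above the separated molecules at ωB97X-D/def2-TZVP//B3LYP-D3(BJ)/def2-SVP in the gas phase. The blind forecast of 7.5 kcal/mol for the barrier in electronic energy with zero-point energy above the separated molecules at ωB97X-D/def2-TZVP//B3LYP-D3(BJ)/def2-SVP in the gas phase was 7.9 kcal/mol too high. The minus sign means that the saddle point lies below the separated molecules, which first bind to a complex 5.4 kcal/mol below them.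

The full step, from start to finish, comes with a reaction energy of -60.3 kcal/mol in electronic energy with zero-point energy between the separate, relaxed molecules of the two sides at ωB97X-D/def2-TZVP//B3LYP-D3(BJ)/def2-SVP in the gas phase.

That leaves the look of the saddle point, and for this a chemist wants to know how much of each bond change has happened there. The charges are IAO charges and the bond orders are of Wiberg's kind, in the IAO basis, at B3LYP-D3(BJ)/def2-SVP. The two new bonds stand at C9-C4 with a bond order of 0.19 at the transition state and O6-C8 with a bond order of 0.22. The two drawn double bonds stand at C9-O5 with a bond order of 1.45 and C4-C8 with a bond order of 1.66. Measured against the whole path, C9-C4 has made 19% of its change in bond order, and O6-C8 has made 22% of its change in bond order. On average the two forming bonds stand at 21% of their change in bond order. The blind forecast that the transition state would be early holds: this is an early transition state.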